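Let us begin with what the forecaster has in front of it: the structures, the bonds that change and the question. It has no energy, no length and no bond order from the calculation. On the board we write `Cc1c(C)c(C#N)c2[n:3]cnc(c2c1)C.C(NC)(=O)[CH2:7][Cl:1]>>C([CH2:7][n+:3]1cnc(C)c2c1c(C#N)c(C)c(C)c2)(NC)=O.[Cl-:1]`. In kind, the step is a substitution of halide by a pyridine-type ring nitrogen. On the left both molecules are neutral, and on the right stand a cation and a chloride ion. N3-C7 forms and C7-Cl1 breaks.

The forecaster reasoned that the separation of charge between the two products would push the barrier up. It judged N3 a poor nucleophile. It reasoned that the second ring nitrogen and the cyano group would draw density away from N3, with the methyl groups returning a little. The forecaster thought that the nearby cyano group would add an unfavourable electrostatic effect on the approach. The electrophile looked better to the forecaster. It expected C7, next to the carbonyl, to accept backside attack more readily than a simple alkyl chloride would. It also reasoned that the amide hydrogen could stay close to the departing chloride and lower the barrier. The forecaster argued that the attraction between the two partners would have to be given up at the backside geometry. It weighed these effects into one figure for the barrier.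

For the geometry, the forecaster expected C7-Cl1 to be well stretched before the new bond is made. It expected N3-C7 to remain above its final length. The activated electrophile should keep the transition state from being extremely late.

Now we turn to the calculation. The source of energies and geometries is OrbMol v2, which is a neural network potential. For the energies, values are gas-phase electronic energy, counted from the partners' complex, unless said otherwise. This step carries a 44.0 kcal/mol barrier. The blind guess of 30.0 kcal/mol for the barrier lies 14.0 kcal/mol under the calculated value. One starting conformer lies behind the barrier.

A word on the scale we use next: GFN2-xTB yielded the Wiberg bond orders and the charges. The calculation sets a bond order of 0.46 for N3-C7 at the saddle beside a bond order of 0.40 for C7-Cl1.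

Let us take the lengths one bond at a time, beginning with the new bond. The cation has N3-C7 measuring 1.48 Å in the path's last minimum. Against that, the optimised structure of the saddle region gives N3-C7 of length 1.91 Å at the saddle. The forecast of 2.00 Å for N3-C7 is 0.09 Å longer than the calculated value.

The bond to chlorine comes next. The chloroacetamide has C7-Cl1 measuring 1.79 Å at the start of the path. Beside it we set C7-Cl1 at 2.47 Å at the saddle point. The guess of 2.30 Å for C7-Cl1 is 0.17 Å shorter than the calculated value. The potential imitates ωB97M-V in def2-TZVPD.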